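We begin with what sits on the reacting atoms, so we draw everything: `c1c(ccc(c1)-c1noc(C)c1/[CH:5]=[N:3]\c1ccc(F)cc1)Cl.C/[CH:7]=[CH:1]\[N:2]1CCC[C@H]1[C:8](=O)[OH:11]>>[NH:3]([C@@H:5]([C@@H:7](C)/[CH:1]=[N+:2]1\CCC[C@H]1[C:8](=O)[O-:11])c1c(onc1-c1ccc(Cl)cc1)C)c1ccc(F)cc1`. C5 hangs on an isoxazole ring that carries a methyl group and a chlorophenyl group. N3 carries a fluorophenyl ring. C7 carries a methyl group, and C1 is bonded to N2 of a pyrrolidine ring. The ring carbon next to N2 bears the carboxylic acid, with C8 bonded to O11 and H11 on O11.

The drawing shows an addition of a proline enamine to an imine.

Reading across the arrow, C5-C7 forms, N3-H11 forms and H11-O11 breaks. C1-C7 becomes single, N2-C1 becomes a double bond and C5-N3 drops to a single bond. In the product N2 bears a formal plus charge and O11 a formal minus charge.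

What should we make of this from the structures alone? The forecaster pictured a cyclic transition state. The forecaster reasoned that the cis groups across both double bonds should raise the energy of the reactants. It reasoned that the attraction between the acid and N3 should offset the intrinsic barrier, and that dispersion between the two large fragments should do the same. It expected the saddle point to lie above the separate molecules. The forecaster reasoned that trading two pi bonds for a carbon-carbon sigma bond and a new nitrogen-hydrogen bond should release energy. It argued that the separated charges of the product should cost energy in the gas phase, and that the nearby carboxylate should soften that cost. It expected the step to give off energy on balance.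

We now turn to the calculation, and the zero is the separated molecules, in gas-phase electronic energy, if nothing else is said. OrbMol v2 (a neural network potential) provided coordinates and energies.

The calculation gives the saddle point a 9.6 kcal/mol barrier in electronic energy above the isolated molecules. On the height of that saddle point, the blind forecast of 3.0 kcal/mol for the barrier in electronic energy above the isolated molecules was 6.6 kcal/mol too low. The path was traced from one starting conformer.

Next we change the kind of energy. In the treatment of low modes after Grimme, each vibration's entropy lies between that of a harmonic oscillator and that of a free rotor, and the softer the vibration, the closer to the rotor, while zero-point energy and enthalpy stay harmonic. With that treatment we write down a 27.1 kcal/mol barrier in free energy (298 K, 1 atm, low modes treated after Grimme) above the separated molecules. Side by side on the board, free energy in place of electronic energy raises the barrier counted from the separate molecules by 17.5 kcal/mol.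

Now we move the zero of the count. The saddle point then stands at a 24.1 kcal/mol barrier in electronic energy above the partners' complex. The electronic barrier is 14.5 kcal/mol higher from the two partners' complex than from the separated molecules. For free energy we write a 25.9 kcal/mol barrier in free energy above the two partners' complex.

Last comes where the step leads. This step has a 0.8 kcal/mol reaction energy in electronic energy between the path's two minima (the zero here is the complex, not the separated molecules). This step has a -13.7 kcal/mol reaction energy in electronic energy between the separated, relaxed molecules of the two sides. The blind forecast of -11.0 kcal/mol for the reaction energy in electronic energy between the separate, relaxed molecules of both sides lay 2.7 kcal/mol too high. The potential stands in for ωB97M-V in def2-TZVPD. To agree with DFT on like steps, the energy of the saddle point was lowered by three tenths of a kcal/mol. Zero-point energy is not part of the electronic energies, while a hydrogen moves in this step.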